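`COc1[nH]c[n:4][cH:5]1`

N4-H5 is the new bond and C5-H5 is the one that breaks: `COc1[nH]c[n:4][cH:5]1>>COc1[nH][cH+][nH:4][c-:5]1`. A hydrogen-nitrogen bond forms and a carbon-hydrogen bond breaks: this step and the other members of its class, steps that start from one molecule, taken from two public data sets and computed anew, share this pattern of bonds. For the class it counts which bonds change and which of them share an atom, nothing else in the molecule; no member has more than 9 non-hydrogen atoms.

The reactant is an imidazole with a methoxy group on one ring carbon: a five-membered ring of three carbons and two nitrogens. One of those nitrogens bears a hydrogen. The other is N4, which bears none and has two ring neighbours, C5 and the carbon between the nitrogens. C5 bears H5 and is bonded on its other side to the carbon with the methoxy group. N4 and C5 are directly bonded, so H5 changes from one ring atom to its neighbour, and the new bond and the broken bond share that hydrogen. No second molecule appears on either side of the arrow. In the product `COc1[c-:5][nH:4][cH+][nH]1`, N4 bears the former H5, which gives both ring nitrogens a hydrogen. C5 now bears no hydrogen and a formal negative charge, and the carbon between the nitrogens carries a formal positive charge. Both charged carbons are bonded to N4, and the net charge of the molecule is zero.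

On geometries from B3LYP-D3(BJ)/def2-SVP throughout: electronic energies in the gas phase, with barriers from the minimum at the reactant end of the path. This step's barrier is 84.3 kcal/mol at M06-2X/def2-TZVP and 83.9 kcal/mol at ωB97M-V/def2-TZVP: it moves by -0.4 kcal/mol. That move has a median of -1.2 kcal/mol in its class (223 steps computed alike) and runs from -2.5 kcal/mol to 0.0 kcal/mol in eight of ten: this step lies inside that span. Here the allowance outweighs the class's median move, -1.2 kcal/mol; the barrier at ωB97M-V/def2-TZVP of a next step computed alike is estimated by its barrier at M06-2X/def2-TZVP with the class's median added, give or take 1.3 kcal/mol: it held in eight of ten or more of these steps. If nothing is added, this step's barrier at M06-2X/def2-TZVP is 0.4 kcal/mol off the one at ωB97M-V/def2-TZVP; the class's median added gives a sum of 83.1 kcal/mol, 0.8 kcal/mol away: within the allowance; on this step the median added makes the miss larger, not smaller. The 223 steps counted include this step.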